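The bonds to be made and broken, named by their atom labels, stand in the reaction `C/[N+:8]([O-:7])=[CH:3]/c1ccc(Cl)cc1.C[C:1]1=[CH:2]C1>>C[N:8]1[O:7][C@:1]2(C)C[C@@H:2]2[C@H:3]1c1ccc(Cl)cc1`.

The step drawn here, read from left to right, is a 1,3-dipolar cycloaddition of a nitrone to an alkene. The ring that holds the reacting double bond sits under the dipole's middle atom, and the group on that ring's reacting carbon points away from that atom.

C3-C2 and O7-C1 are the two bonds that form. C3-N8 drops to a single bond, and C2-C1 drops to a single bond. The nitrone carries a methyl group and the oxygen O7 on N8, and one hydrogen and a para-chlorophenyl ring on C3. Its formal charges are positive on N8 and negative on O7, and the product is drawn with neither charge. As drawn, the methyl group on N8 and the aryl ring on C3 stand on opposite sides of the C3-N8 double bond. The other molecule is a cyclopropene: C1 bears a methyl group, C2 bears one hydrogen, and an unlabelled methylene carbon links the two. In the product, N8, O7, C1, C2 and C3 make up a five-membered ring. C1, C2 and the methylene carbon make up a three-membered ring, and the two rings share the C2-C1 bond. C1 now bears O7 beside its methyl group, and C2 bears C3 beside its hydrogen. The product is drawn with a defined configuration at each of C1, C2 and C3.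

As its zero a barrier has the separated molecules; nothing was optimised in a solvent model: the gas-phase geometries are kept, and the energy in such a model is computed on them as they are; every barrier here is an electronic energy at B3LYP-D3(BJ)/def2-SVP. For this step a barrier of 5.2 kcal/mol in the gas phase stands beside one of 7.9 kcal/mol in a conductor-like polarizable continuum model of acetonitrile: a change of +2.7 kcal/mol. Looking at all 489 counted steps of this class, the shift of the barrier has +3.0 kcal/mol as its median and +1.6 kcal/mol to +4.4 kcal/mol as the span of eight in ten; this step, itself not counted, lies within that span. As for a further step of this class, the estimate of the barrier in the conductor-like model of acetonitrile is the value in the gas phase plus 3.0 kcal/mol; that estimate has a margin of 1.4 kcal/mol, the farthest that the span runs from its median; such a margin leaves the continuum model's own error aside. Carried out on this step, the rule gives 5.2 kcal/mol plus 3.0 kcal/mol, that is 8.2 kcal/mol; in the conductor-like model of acetonitrile the calculation finds 7.9 kcal/mol, so that 0.3 kcal/mol lies between the two, inside the margin; with nothing added the gap would be 2.7 kcal/mol.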